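`C[N+:2](C)([C@@H:9](C1CCC1)[CH:5]=[CH2:3])[O-:1]`

What exactly changes between the two sides of this step, and at which atoms?

Start with the groups in the drawing, where C9 carries a cyclobutyl ring and N2 carries two methyl groups: `C[N+:2](C)([C@@H:9](C1CCC1)[CH:5]=[CH2:3])[O-:1]>>C[N:2](C)[O:1][CH2:3]/[CH:5]=[CH:9]/C1CCC1`. The step drawn here, read from left to right, is a [2,3]-Meisenheimer rearrangement of an allylic amine oxide.

On the left stands `[CH2:3]=[CH:5][C@H:9](C1CCC1)[N+:2](C)(C)[O-:1]`, an overall neutral molecule with two formal charges, plus on N2 and minus on O1. On the right stands `C[N:2](C)[O:1][CH2:3]/[CH:5]=[CH:9]/C1CCC1`, a hydroxylamine ether with no formal charge at all. Read along the reactant and you meet a chain of five atoms: O1 on N2, N2 on C9, C9 on C5, and C5 doubly bonded to the methylene end C3. The two ends of that chain, O1 and C3, are the atoms that join: C3-O1 forms, a new carbon-oxygen bond. At the other side of the nitrogen, C9-N2 breaks, and this is the one bond lost outright. C3-C5 drops to a single bond. C5-C9 rises to a double bond, drawn trans, with C3 and the cyclobutyl ring on opposite sides of it. C9 is a stereocentre on the left and an alkene carbon on the right.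

The level is B3LYP-D3(BJ)/def2-SVP in the gas phase, for geometries and harmonic frequencies too; the class is one in which one molecule becomes another; each reaction energy is the difference between the reactant and the product, each at its lowest located minimum: what the product side has, less what the reactant side has. This step's reaction energy: -16.2 kcal/mol in electronic energy, -16.6 kcal/mol with zero-point energy; the correction is -0.4 kcal/mol. Every vibration keeps some energy even at absolute zero, its zero-point energy, and the correction is the change of that energy; no molecule is gained or lost here, so the correction reflects stiffer or softer vibrations, not more or fewer of them. For the 17,607 computed steps of whatever class in which one molecule becomes another, the largest with 26 non-hydrogen atoms, the median correction is 0.0 kcal/mol, four in five from -0.9 kcal/mol to +1.9 kcal/mol; without a class to go by, the rule by the count of molecules gives the estimate: the electronic reaction energy itself, with a margin of 1.9 kcal/mol. Within the class, over 91 counted steps, the correction has its median at -0.6 kcal/mol; -1.0 kcal/mol to -0.1 kcal/mol holds four of five; this step's own correction lies inside that range. Knowing the class sharpens the estimate: take 0.6 kcal/mol off the electronic reaction energy of a further step to reach the one with zero-point energy, margin 0.5 kcal/mol, that range's farthest reach from its median, which covers at least four in five of the counted steps; neither margin says how accurate a reaction energy is at this level: each measures the spread of the correction; 0.5 kcal/mol on a median correction of 0.6 kcal/mol: more than half: what the class adds for a further step is the direction of the correction more than a number. Worked on this step, the rule by the count of molecules keeps -16.2 kcal/mol; the calculation has -16.6 kcal/mol; the two lie 0.4 kcal/mol apart, inside the count's margin of 1.9 kcal/mol. By the class's rule the estimate is -16.2 kcal/mol less 0.6 kcal/mol, or -16.8 kcal/mol: a gap of 0.2 kcal/mol to the computed -16.6 kcal/mol, inside that rule's margin of 0.5 kcal/mol; the nearer estimate is the class's.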